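`C/[CH:5]=[N:4]\[NH:9][CH:8](C)C`

Two methyl groups sit on C8, the isopropyl carbon attached to N9, and one methyl group sits on C5, the carbon doubly bonded to N4. N9 also carries the hydrogen H9, and a single bond joins N9 to N4. The step as drawn is `C/[CH:5]=[N:4]\[NH:9][CH:8](C)C>>C[CH2:8]C.C[CH:5]=[N+:4]=[N-:9]`. Read from left to right, it takes one molecule into two, propane and a diazo compound. Two bonds break and one forms: C8-H9 forms as a new bond, while N9-H9 and C8-N9 break. N9-N4 rises to a double bond.

From these structures one would expect a tight three-centre arrangement of C8, N9 and H9, with H9 bridging the two heavy atoms. The forecaster reasoned that such a bridge to an unactivated alkyl carbon would cost a great deal of energy. The diazo product was expected to lie high above a stable hydrazone, and that too should add to the barrier. Because the reaction should climb in energy, the transition state should resemble the products. It would be late, with H9 largely transferred and C8-N9 considerably lengthened. The forecaster argued that H9 would slide over to C8 while C8 and N9 stayed partly bonded. C8-H9 was thus expected to form before C8-N9 finished breaking, and that sequence should give the path two stages.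

Three bonds carry the account from here: C8-H9, N9-H9 and C8-N9. What follows is electronic energy at B3LYP-D3(BJ)/def2-SVP in the gas phase wherever nothing else is named, with each barrier counted from the minimum at the reactant end of the path. The bond orders are of Wiberg's kind, in the IAO basis. Take H9 between C8 and N9. At 26% of the stretch of the path in which the bonds change the electronic energy at B3LYP-D3(BJ)/def2-SVP in the gas phase is 55.7 kcal/mol above the minimum at the reactant end of the path, with C8-H9 at 2.02 Å (bond order 0.03), N9-H9 at 1.04 Å (0.87), C8-N9 at 2.11 Å (0.67).

Where does the transition state lie? The transition state comes at 38% of the stretch of the path in which the bonds change. The blind forecast that the transition state would be late does not hold: judged by how far the bond changes have come, the transition state is early. The calculation finds a barrier in electronic energy above the minimum at the reactant end of the path at B3LYP-D3(BJ)/def2-SVP in the gas phase that comes to 63.9 kcal/mol. Beside it stands a barrier in electronic energy above the minimum at the reactant end of the path at ωB97M-V/def2-TZVP//B3LYP-D3(BJ)/def2-SVP in the gas phase that comes to 74.1 kcal/mol. The blind forecast of 58.0 kcal/mol for the barrier in electronic energy above the minimum at the reactant end of the path at B3LYP-D3(BJ)/def2-SVP in the gas phase came out 5.9 kcal/mol too low.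

Do the bonds change together or one after the other? C8-N9 reaches half of its change at 37% of the stretch of the path in which the bonds change; N9-H9 reaches half of its change at 47% of that stretch; C8-H9 reaches half of its change at 48% of that stretch. C8-N9 is further along than C8-H9 at the transition state, and at the transition state, N9-H9 and C8-H9 are about equally far along. On the sequence of these changes, the blind forecast that C8-H9 would change before C8-N9 along the path has the numbers leaning against it: they put C8-N9 ahead, though not by enough on every measure for a firm call. For the profile as a whole, the forecast that the path would run in two stages does not hold: the path runs in one stage.

Return now to H9, C8 and N9. At 99% of the stretch of the path in which the bonds change the electronic energy at B3LYP-D3(BJ)/def2-SVP in the gas phase is 16.4 kcal/mol above the minimum at the reactant end of the path, with C8-H9 at 1.09 Å (bond order 0.89), N9-H9 at 1.78 Å (0.06), C8-N9 at 2.75 Å (0.03). The point at 99% of that stretch is not the path's end: its energy stands 9.2 kcal/mol above the minimum at the product end of the path. The calculation has a reaction energy of 7.2 kcal/mol in electronic energy between the minima at the two ends of the path at B3LYP-D3(BJ)/def2-SVP in the gas phase.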